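Question: which bonds change in the step `CO[CH:7]=[C:5]=O.CCC(C)=[C:4]=[O:1]>>CC/C(C)=[C:4]1/[C@@H:7](OC)[C:5](=O)[O:1]1`, and what does that step come to in numbers?

A methoxy group and a hydrogen sit on C7 of `CO[CH:7]=[C:5]=O`, and C7 is doubly bonded to C5, the central carbon of that ketene. In `CCC(C)=[C:4]=[O:1]` the carbon next to C4 bears a methyl group and an ethyl group, and C4, the central carbon of this ketene, is doubly bonded to O1.

As drawn, from left to right, this step is a [2+2] cycloaddition of two ketenes to a 4-alkylidene beta-lactone (the diketene type).

The product side is one molecule, `CC/C(C)=[C:4]1/[C@@H:7](OC)[C:5](=O)[O:1]1`, which holds a four-membered ring of three carbons and one oxygen. Two bonds are new there: C7-C4 joins the end carbon of the methoxy ketene to the central carbon of the other ketene, and C5-O1 joins the central carbon of the methoxy ketene to the oxygen of the other. C7-C5 drops to a single bond, and C4-O1 drops to a single bond. C5 is now the carbonyl carbon of the lactone, and O1 is its ring oxygen. C4 is the ring carbon with the exocyclic double bond to the carbon that bears the methyl and ethyl groups. C7, the ring carbon with the methoxy group, is a stereocentre, drawn in one configuration.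

Geometries, harmonic frequencies and energies are all computed at B3LYP-D3(BJ)/def2-SVP in the gas phase; throughout this class two molecules become one; both reaction energies are differences between the separate, relaxed molecules of the two sides, product side less reactant side; free energies are for ideal gases at 298.15 K, each species at 1 atm. The electronic reaction energy of this step, -40.5 kcal/mol, becomes -23.0 kcal/mol in free energy: the correction amounts to +17.5 kcal/mol. +14.3 kcal/mol is the entropy term by itself: two freely moving molecules have become one, which trades translation and rotation for vibration; the remaining +3.2 kcal/mol of the correction comes from zero-point energy and thermal enthalpy. Over 22,021 computed steps of every class in which two molecules become one (up to 28 non-hydrogen atoms), the median of the corrections is +18.1 kcal/mol and four in five fall between +16.1 kcal/mol and +19.7 kcal/mol; so a step of no known class is estimated by its electronic reaction energy plus 18.1 kcal/mol, with 2.0 kcal/mol as the margin. The margin is too narrow for some kinds of joining, though, whose correction is only about 15 kcal/mol. +17.4 kcal/mol is the median correction of 134 counted steps of this one class; four in five of them lie from +16.9 kcal/mol to +18.1 kcal/mol; the step told here stands inside that range. The class's rule gives a further step's reaction energy in free energy as its electronic reaction energy plus 17.4 kcal/mol, give or take 0.7 kcal/mol, that range's farthest reach from its median; the two margins come from how far the corrections scatter; the error of the level itself is in neither. On this step, by the count of molecules alone, -40.5 kcal/mol plus 18.1 kcal/mol gives -22.4 kcal/mol, 0.6 kcal/mol from the computed -23.0 kcal/mol: inside the count's margin of 2.0 kcal/mol. By the class's rule the estimate is -40.5 kcal/mol plus 17.4 kcal/mol, or -23.1 kcal/mol: a gap of 0.1 kcal/mol to the computed -23.0 kcal/mol, inside that rule's margin of 0.7 kcal/mol; the nearer estimate is the class's.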